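`FC(F)[C:1]#[N+:5][S-:9].CC/[CH:7]=[CH:2]/C=O>>CC[C@@H:7]1[S:9][N:5]=[C:1](C(F)F)[C@H:2]1C=O`

`FC(F)[C:1]#[N+:5][S-:9].O=C/[CH:2]=[CH:7]/c1ccco1>>O=C[C@@H:2]1[C:1](C(F)F)=[N:5][S:9][C@H:7]1c1ccco1`

The two reactions shown share their class: either one, taken from left to right as drawn, is a 1,3-dipolar cycloaddition of a nitrile sulfide to an alkene.

Both reactions start from the same nitrile sulfide, in which C1 carries the difluoromethyl group and is triple-bonded to N5, and N5 is bonded in turn to S9; the drawing places a formal positive charge on N5 and a formal negative charge on S9. Both alkene partners have a formyl group on C2 and a trans double bond between C2 and C7. The left-hand side of the ethyl member is the nitrile sulfide and the alkene with an ethyl group on C7. The left-hand side of the 2-furyl member is the nitrile sulfide and the alkene with a 2-furyl group on C7, a furan ring joined through the carbon next to its oxygen. The right-hand side of each member is a single molecule. That molecule holds a five-membered ring of three carbons, one nitrogen and one sulfur. Two bonds form in both members: C1-C2 and S9-C7. No bond is drawn as breaking. C1-N5 is drawn double on the right-hand side, C2-C7 drops to a single bond, and the formal charges on N5 and S9 are gone. The one changed group is the substituent on C7. On the left-hand side it sits on C7 as an alkene carbon; on the right-hand side it sits on C7 as a ring carbon bonded to S9 and C2, an atom whose bonds change.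

The four numbers rest on the structures optimised in the gas phase; which member has the lower, that is the more negative, reaction energy is said only for differences above 1.0 kcal/mol; only the medium changes; the reaction energies stay electronic and at B3LYP-D3(BJ)/def2-SVP; both reaction energies are defined alike: the difference between the separate, relaxed molecules of the two sides, with the left-hand side subtracted.

The reaction energies in the gas phase are -49.1 kcal/mol (the ethyl member) and -43.2 kcal/mol (the 2-furyl member); the difference comes to 5.9 kcal/mol, and the lower value belongs to the ethyl member.

The ethyl member's reaction energy in a conductor-like polarizable continuum model of toluene amounts to -47.7 kcal/mol, the 2-furyl member's to -41.4 kcal/mol: the ethyl member is lower in reaction energy by 6.3 kcal/mol.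

The difference, the 2-furyl member's reaction energy less the ethyl member's, is itself a reaction energy: that of a formal exchange, the 2-furyl member's reaction run forwards and the ethyl member's run backwards.

The shifts from the gas phase to the conductor-like model of toluene are +1.4 kcal/mol (the ethyl member) and +1.8 kcal/mol (the 2-furyl member); the difference reads +5.9 kcal/mol in the gas phase and +6.3 kcal/mol in the conductor-like model of toluene and so changes by 0.4 kcal/mol.

From 621 reactions of this class 1,131 pairs were formed and counted: one reaction energy shifts by 1.4 kcal/mol and a pair's difference by 0.4 kcal/mol (median sizes); in eight pairs out of ten the difference changes by 0.8 kcal/mol at most; for the 879 pairs that can be ranked in the gas phase, the ranking in the conductor-like model of toluene is the same in 854, reversed in 1 and too close to call in 24; that count includes this pair.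

Given a further pair from this class, take the difference in the conductor-like model of toluene to be its value in the gas phase: within 0.8 kcal/mol of that value eight times out of ten; of the 879 ranked pairs the ranking survives in 854; for a single reaction energy the median shift is 1.4 kcal/mol, two times the difference's 0.4 kcal/mol or more; whether the continuum model is right in itself, these counts do not say.

The rule, applied to this pair, misses by 0.4 kcal/mol, within the 0.8 kcal/mol allowed; the ethyl member stays the lower member, in the gas phase and in the conductor-like model of toluene.

How often such an estimate holds was counted on some computed cases of the class; for further cases it may hold less often.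

For steps of this kind the more reliable ωB97M-V/def2-TZVP puts the gas-phase reaction energy about 8 kcal/mol lower than B3LYP-D3(BJ)/def2-SVP does.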